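`N[C:7]1([C:5](O)=[O:9])C[CH:2]1[CH3:1]`

An amino group and a carboxylic acid group sit on C7 of a three-membered carbon ring, and a methyl group, C1, sits on the neighbouring ring carbon C2, as the reaction shows: `N[C:7]1([C:5](O)=[O:9])C[CH:2]1[CH3:1]>>N[C:7](C[CH:2]=[CH2:1])=[C:5](O)[OH:9]`. A hydrogen-oxygen bond forms, a carbon-carbon bond breaks, a carbon-hydrogen bond breaks, two carbon-carbon single bonds become double bonds and a carbon-oxygen double bond becomes a single bond: this pattern the step shares with the other members of its class, steps that start from one molecule, all from two public data sets, all recomputed alike. In the steps of one class the same bonds change and the same ones share an atom; the members have at most 10 non-hydrogen atoms. The third ring member is an unlabelled methylene carbon, and C2 also carries one hydrogen. Within the acid group, C5 bears a hydroxyl group and the carbonyl oxygen O9, and H1 is one of the three hydrogens on the methyl carbon C1. The ring bond C7-C2 breaks, which opens the ring into a chain. C1-H1 breaks and O9-H1 forms, which carries H1 from the methyl carbon to the carbonyl oxygen. At the saddle point the reacting atoms H1, C1, C2, C7, C5 and O9 form a ring of six atoms. In the product C2-C1 rises to a double bond at the chain end, C5-C7 rises to a double bond, and C5-O9 drops to a single bond: C5 now bears two hydroxyl groups, C7 the amino group and the methylene carbon, and C2 a terminal methylene group, C1. Both barriers are electronic energies in the gas phase, counted from the minimum at the reactant end of the path, on geometries from B3LYP-D3(BJ)/def2-SVP. Between M06-2X/def2-TZVP and ωB97M-V/def2-TZVP this step's barrier moves by +0.6 kcal/mol: from 72.5 kcal/mol to 73.1 kcal/mol. For that change the class's median is +2.1 kcal/mol over 32 steps computed alike; eight of ten lie between +1.1 kcal/mol and +2.7 kcal/mol; this step lies under the lower end of that span. The barrier at ωB97M-V/def2-TZVP of a next step computed alike is estimated by its barrier at M06-2X/def2-TZVP with the class's median added, give or take 1.0 kcal/mol: eight of ten or more of the counted steps lay inside. Left as it stands, this step's 72.5 kcal/mol at M06-2X/def2-TZVP lies 0.6 kcal/mol from its barrier at ωB97M-V/def2-TZVP; the class's median added gives a sum of 74.6 kcal/mol, 1.5 kcal/mol away: outside the allowance; for this one step adding the median widens the miss. This step is itself among the 32 steps counted.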